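`C[C:9](C)=[O+:1][O-:4].C1CC1C[OH:6]>>C[C:9](C)([O:1][OH:4])[O:6]CC1CC1`

`C[C:9](C)=[O+:1][O-:4].C1COC(C[OH:6])O1>>C[C:9](C)([O:1][OH:4])[O:6]CC1OCCO1`

The two reactions shown share their class: either one, taken from left to right as drawn, is an addition of the O-H bond of a single water or alcohol molecule across a carbonyl oxide, computed in the gas phase.

Both reactions have the same carbonyl oxide on the left-hand side: C9 carries two methyl groups and a double bond to O1, and O1, with a formal positive charge, is bonded to O4, with a formal negative charge. Beside it stands one alcohol, whose hydroxyl group is O6-H6. The right-hand side of each reaction holds one neutral molecule. There C9 has single bonds to O1 and O6, and O4 carries the former H6 at the end of a hydroperoxy group. The new bonds are C9-O6 and O4-H6, O6-H6 is lost, C9-O1 drops to a single bond, and both formal charges are gone. O6 is bonded to a methylene carbon, and the one changed group stands on this carbon. In the cyclopropyl member it is a three-membered ring of carbon atoms, attached through one ring carbon. In the 1,3-dioxolan-2-yl member it is a five-membered ring with two oxygen atoms, attached through the ring carbon between them. Each group is further off from the atoms whose bonds change: its attached ring carbon lies two bonds from O6, on the left-hand side and on the right-hand side alike.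

Reaction energies are ranked with their signs, the more negative being the lower, and not ranked at 1.0 kcal/mol or less apart; both reaction energies are defined alike: the difference between the separate, relaxed molecules of the two sides, with the left-hand side subtracted; the structures of reactants and products were optimised once, at B3LYP-D3(BJ)/def2-SVP, and both levels use them; what is compared throughout is the electronic reaction energy in the gas phase.

The cyclopropyl member's reaction energy at B3LYP/def2-SVP amounts to -37.8 kcal/mol, the 1,3-dioxolan-2-yl member's to -41.5 kcal/mol; the 1,3-dioxolan-2-yl member's reaction energy is the lower of the two, by 3.7 kcal/mol.

The cyclopropyl member has a reaction energy of -43.5 kcal/mol at B3LYP-D3(BJ)/def2-SVP, the 1,3-dioxolan-2-yl member one of -47.7 kcal/mol: a difference of 4.2 kcal/mol, and the 1,3-dioxolan-2-yl member lies lower.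

The difference, the 1,3-dioxolan-2-yl member's reaction energy less the cyclopropyl member's, is what a formal exchange would cost or give: the 1,3-dioxolan-2-yl member's reaction forwards together with the cyclopropyl member's backwards.

The step from B3LYP/def2-SVP to B3LYP-D3(BJ)/def2-SVP changes the reaction energy of the cyclopropyl member by -5.7 kcal/mol and that of the 1,3-dioxolan-2-yl member by -6.2 kcal/mol; the difference between the two changes by 0.5 kcal/mol, from -3.7 kcal/mol to -4.2 kcal/mol.

For 132 pairs from 95 reactions of the class, signs aside, the median is 4.5 kcal/mol for a reaction energy's shift and 0.8 kcal/mol for a difference's change, and 2.0 kcal/mol bounds the change in eight pairs out of ten; of 95 pairs with a lower member at B3LYP/def2-SVP, that member is still the lower at B3LYP-D3(BJ)/def2-SVP in 77, the other one in 1, and the call is too close in 17; that count includes this pair.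

Given a further pair from this class, carry the difference at B3LYP/def2-SVP over unchanged; eight times out of ten the difference at B3LYP-D3(BJ)/def2-SVP lies within 2.0 kcal/mol of that; in 77 of the 95 ranked pairs the lower member stays the same; single reaction energies are shifted at least twice as much, 4.5 kcal/mol against 0.8 kcal/mol in the median; agreement between the two settings is counted; the accuracy of either level is a separate matter.

This pair's own difference changes by 0.5 kcal/mol between the two settings, within the rule's 2.0 kcal/mol; at B3LYP/def2-SVP as at B3LYP-D3(BJ)/def2-SVP, the lower reaction energy belongs to the 1,3-dioxolan-2-yl member.

How often such an estimate holds was counted on some computed cases of the class; for further cases it may hold less often.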